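B: Does the sulfur reach the terminal alkyne carbon before the tertiary carbon lets go of its oxygen?

A: Start from the drawing: `CC(=O)OC[S@:8](=O)[O:1][C:9](C)(C)[C:7]#[CH:4]>>CC(=O)OC[S:8](=O)([CH:4]=[C:7]=[C:9](C)C)=[O:1]`.

A: The step drawn here, read from left to right, is a [2,3] rearrangement of a propargyl sulfinate to an allenyl sulfone.

B: Which bonds have to change?

A: C4, the terminal alkyne carbon, ends up bonded to S8, and that C4-S8 bond forms. C9-O1 breaks, and C9 carries two methyl groups. O1 stays on S8, and O1-S8 rises to a double bond. C7-C9 rises to a double bond too, and the triple bond C4-C7 becomes a double bond, which leaves an allene. S8 keeps its acetoxymethyl group and its other oxygen throughout.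

B: The reacting atoms O1, S8, C4, C7 and C9 form a ring of five atoms at the transition state. How long are the two drawn bonds there?

A: The optimised structure has C4-S8 at 2.40 Å and C9-O1 at 1.94 Å at the transition state. The reference lengths are C9-O1 measuring 1.45 Å at the reactant end of the path and C4-S8 measuring 1.80 Å at the product end of the path. For the next step of the argument, by bond order is meant the Wiberg bond order in the IAO basis, by charge the IAO charge, at B3LYP-D3(BJ)/def2-SVP.

B: How far has each bond come?

A: C4-S8 has covered 32% of the way to its product bond order at the transition state, and C9-O1 has covered 54% of the way to its product bond order. Along the path C4-S8 lags behind C9-O1.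

B: Does C9 build up positive charge as its oxygen departs, and where does the electron density go?

A: C9 holds 0.23 e on C9 at the reactant end of the path and 0.21 e on C9 at the transition state. O1 carries -0.58 e on O1 at the reactant end of the path and -0.75 e on O1 at the transition state. S8 holds 1.21 e on S8 at the reactant end of the path and 1.42 e on S8 at the transition state.

B: Where does the saddle point lie on the path, and does the path pause anywhere?

A: The saddle point is central, and the path runs in one stage.

B: How high is the climb?

A: For energies, unless something else is named, barriers are counted from the minimum at the reactant end of the path and given in free energy (low modes after Grimme, 1 M), in the gas phase, at ωB97M-V/def2-TZVP//B3LYP-D3(BJ)/def2-SVP. The calculation gives a barrier of 28.6 kcal/mol above the minimum at the reactant end of the path, in free energy (low modes after Grimme, 1 M) at ωB97M-V/def2-TZVP//B3LYP-D3(BJ)/def2-SVP in the gas phase.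

B: And the product end?

A: The step closes with a reaction energy that comes to -12.7 kcal/mol between the minima at the two ends of the path, in free energy (low modes after Grimme, 1 M) at ωB97M-V/def2-TZVP//B3LYP-D3(BJ)/def2-SVP in the gas phase.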